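`CC(=O)O[C:6]1=[C:3](C)[CH2:8][O:1][C:7](=O)[CH2:5]1>>CC(=O)O[C:6]([C:3](C)=[CH2:8])=[CH2:5].O=[C:7]=[O:1]`

`C[C:3]1=[C:6](c2c(F)c(F)c(F)c(F)c2F)[CH2:5][C:7](=O)[O:1][CH2:8]1>>C[C:3]([C:6](c1c(F)c(F)c(F)c(F)c1F)=[CH2:5])=[CH2:8].O=[C:7]=[O:1]`

Each of the two reactions drawn here, read from left to right, is a retro-hetero-Diels-Alder loss of carbon dioxide from a 3,6-dihydro-2-pyranone to a diene.

One group is all that separates the two structures: the acetoxy member has an acetoxy group on C6, bonded through its oxygen, and the pentafluorophenyl member has a pentafluorophenyl ring on C6, bonded through a ring carbon. Every other atom of the two reactants is the same. Each reactant is a six-membered ring with one oxygen in it. Walk round it from that oxygen: O1 is bonded to the carbonyl carbon C7, C7 to the methylene C5, C5 to C6, C6 by a double bond to C3, which bears a methyl group, C3 to the methylene C8, and C8 back to O1. In both members the same two ring bonds break, C5-C7 and C8-O1, and no bond forms between atoms that were apart. C5-C6 rises to a double bond. C3-C8 rises to a double bond. O1-C7 rises to a double bond. C6-C3 drops to a single bond. The changed group sits on C6, an atom that keeps all three of its neighbours and has both of its ring bonds change order; C6 is the direct neighbour of C5, one end of the breaking bond C5-C7. Two products leave the ring: carbon dioxide, built from C7, O1 and the carbonyl oxygen, and an open-chain diene with the carbon chain C8, C3, C6, C5, the methyl group on C3 and the changed group on C6.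

At 1.0 kcal/mol or less a gap counts as too close to call; both members' barriers are counted from the reactant at its lowest located minimum; the geometries come from B3LYP-D3(BJ)/def2-SVP for both levels; electronic energy and the gas phase hold for every barrier here.

At B3LYP-D3(BJ)/def2-SVP, the acetoxy member has a barrier of 39.4 kcal/mol and the pentafluorophenyl member one of 42.8 kcal/mol, a gap of 3.4 kcal/mol with the acetoxy member as the lower.

The acetoxy member's barrier stands at 36.3 kcal/mol and the pentafluorophenyl member's at 40.3 kcal/mol at B3LYP-D3(BJ)/def2-TZVP; between the two lies a gap of 4.0 kcal/mol, the acetoxy member being the lower.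

The acetoxy member's barrier moves by -3.1 kcal/mol from B3LYP-D3(BJ)/def2-SVP to B3LYP-D3(BJ)/def2-TZVP, the pentafluorophenyl member's by -2.5 kcal/mol: the gap (the pentafluorophenyl member's barrier less the acetoxy member's) goes from +3.4 kcal/mol to +4.0 kcal/mol and so moves by 0.6 kcal/mol.

For the 387 pairs counted in this class, which 306 reactions make up, barriers move by 3.0 kcal/mol in the median, gaps by 0.4 kcal/mol, each taken without its sign; in eight of ten pairs the gap moves by 0.8 kcal/mol at most; among the 267 pairs with a called gap at B3LYP-D3(BJ)/def2-SVP the order is the same at B3LYP-D3(BJ)/def2-TZVP for 244, the other way round for none and too close to call for 23; this pair is one of those counted.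

Turning to a further pair of the class, the gap at B3LYP-D3(BJ)/def2-TZVP is estimated as the gap at B3LYP-D3(BJ)/def2-SVP, plus or minus 0.8 kcal/mol in eight cases of ten; a single barrier is another matter: its median move, 3.0 kcal/mol, is at least twice the gap's, 0.4 kcal/mol; how true either level is lies outside these numbers.

The gap of this pair moves by 0.6 kcal/mol, which lies within the 0.8 kcal/mol of eight in ten; the order of the two holds, with the acetoxy member the lower at B3LYP-D3(BJ)/def2-SVP as at B3LYP-D3(BJ)/def2-TZVP.

How often such an estimate holds was counted on some computed cases of the class; for further cases it may hold less often.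

The barriers are better taken from ωB97M-V/def2-TZVP, which on the same geometries gives 44.5 kcal/mol for the acetoxy member and 49.3 kcal/mol for the pentafluorophenyl member.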